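The question: when the aryl azide `N#Cc1cccc([N:6]=[N+:3]=[N-:5])c1` adds to the alkene `N#C[C:1](C#N)=[CH2:9]`, which of the two possible ring closures has the lower barrier, and by how much?

In the azide, N6 carries the aromatic ring with its cyano group in the meta position, N3 is the central nitrogen, and N5 is the terminal nitrogen with no substituent. In the alkene, C1 carries both cyano groups and C9 is a methylene end. The two ends of the azide chain, N6 and N5, must each bond to one alkene carbon, and there are two ways to pair them.

One pairing is the path called substituted carbon at substituted nitrogen. It is drawn as `N#Cc1cccc([N:6]=[N+:3]=[N-:5])c1.N#C[C:1](C#N)=[CH2:9]>>N#Cc1cccc([N:6]2[N:3]=[N:5][CH2:9][C:1]2(C#N)C#N)c1`, and in it N6-C1 and N5-C9 form. The other pairing is the path called substituted carbon at terminal nitrogen. It is drawn as `N#Cc1cccc([N:6]=[N+:3]=[N-:5])c1.N#C[C:1](C#N)=[CH2:9]>>N#Cc1cccc([N:6]2[N:3]=[N:5][C:1](C#N)(C#N)[CH2:9]2)c1`, and in it N6-C9 and N5-C1 form. The products, `N#Cc1cccc([N:6]2[N:3]=[N:5][CH2:9][C:1]2(C#N)C#N)c1` and `N#Cc1cccc([N:6]2[CH2:9][C:1](C#N)(C#N)[N:5]=[N:3]2)c1`, each hold a ring of five atoms. They differ in where the two cyano groups stand: on the ring carbon next to N6 in one, on the ring carbon next to N5 in the other.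

The forecaster reasoned that donation from the filled orbital of the azide into the empty orbital of the alkene would set the barrier. It reasoned, mistakenly, that the filled orbital would have its largest lobe on N5, taking that atom for the nucleophilic end, which in an azide is the substituted nitrogen, N6. The forecaster thought that the cyano groups on C1 would polarize the empty orbital toward C9. The forecaster thought that attack at C9 would build negative charge at C1, where the two cyano groups could delocalize it. On the mistaken premise about N5, matching the large lobes should bond N5 to C9 and close N6 onto C1. From the same premise, the forecaster argued that the rival pairing would be mismatched in orbital polarization and in charge stabilization. The forecaster expected that the substituted carbon at substituted nitrogen path would have the lower barrier, and that the gap would be clear.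

Energies are given in electronic energy at ωB97M-V/def2-TZVP//B3LYP-D3(BJ)/def2-SVP in the gas phase and a barrier is counted from the separated molecules, unless something else is named. The blind forecast that the substituted carbon at substituted nitrogen path would have the lower barrier does not hold: the barrier in electronic energy above the separated molecules at ωB97M-V/def2-TZVP//B3LYP-D3(BJ)/def2-SVP in the gas phase on the substituted carbon at terminal nitrogen path, 17.3 kcal/mol, is lower than that on the substituted carbon at substituted nitrogen path, 18.7 kcal/mol.

The substituted carbon at terminal nitrogen path is favoured over the substituted carbon at substituted nitrogen path, of the paths computed. In numbers, the barrier in electronic energy above the separated molecules at ωB97M-V/def2-TZVP//B3LYP-D3(BJ)/def2-SVP in the gas phase of the substituted carbon at terminal nitrogen path lies 1.4 kcal/mol below that of the substituted carbon at substituted nitrogen path. Only part of the levels tried name the same winner. As for the size of this gap, the blind forecast of 4.0 kcal/mol for the gap by which the substituted carbon at substituted nitrogen path would lie below the other, both barriers taken in electronic energy above the separated molecules at ωB97M-V/def2-TZVP//B3LYP-D3(BJ)/def2-SVP in the gas phase, came out 5.4 kcal/mol too large. The geometry's own level brings a second pair of barriers: the barrier in electronic energy above the separated molecules at B3LYP-D3(BJ)/def2-SVP in the gas phase on the substituted carbon at substituted nitrogen path, 11.7 kcal/mol, and that on the substituted carbon at terminal nitrogen path, 12.3 kcal/mol, are about the same. For the products of the two paths, the reaction energy in electronic energy between the separate, relaxed molecules of the two sides at ωB97M-V/def2-TZVP//B3LYP-D3(BJ)/def2-SVP in the gas phase on the substituted carbon at substituted nitrogen path, -19.6 kcal/mol, and that on the substituted carbon at terminal nitrogen path, -19.7 kcal/mol, are about the same.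

What then tells the two saddle points apart? Start with the forming bonds. On the substituted carbon at substituted nitrogen path, the optimised structure has 2.31 Å for N6-C1 and 1.88 Å for N5-C9 at the transition state of the substituted carbon at substituted nitrogen path. On the rival path, the saddle point shows 1.93 Å for N6-C9 and 2.37 Å for N5-C1 at the transition state of the substituted carbon at terminal nitrogen path.

To say how far each bond has come, a convention is needed: the bond orders are of Wiberg's kind, in the IAO basis, at B3LYP-D3(BJ)/def2-SVP. On that measure, N5-C9 is further along than N6-C1 at the transition state of the substituted carbon at substituted nitrogen path. Setting the two paths side by side, the mean share of their change in bond order that the two forming bonds have made at the transition state of the substituted carbon at substituted nitrogen path, 38%, and that at the transition state of the substituted carbon at terminal nitrogen path, 37%, are about the same. The balance between the two forming bonds within each path is a separate question, and here the synchronicity at the transition state of the substituted carbon at terminal nitrogen path, 0.72, is larger than that at the transition state of the substituted carbon at substituted nitrogen path, 0.64. As to the position of the saddle point along the path, the transition state is early in both paths.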